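`C=N[C:6](=O)[CH2:1][CH3:9]`

C6-H9, C9-H9, C1-C6 and C1-C9 are the four bonds at stake in `C=N[C:6](=O)[CH2:1][CH3:9]>>[CH2:9]=[CH2:1].C=N[CH:6]=O`. The steps classed with this one are steps that start from one molecule, taken from two public data sets and computed anew; they share one pattern of bonds with it: a carbon-hydrogen bond forms, a carbon-carbon bond breaks, a carbon-hydrogen bond breaks and a carbon-carbon single bond becomes a double bond. For the class it counts which bonds change and which of them share an atom, nothing else in the molecule; no member has more than 10 non-hydrogen atoms.

What is the starting molecule? `C=N[C:6](=O)[CH2:1][CH3:9]` is one open chain. A methylene group is doubly bonded to nitrogen, and that nitrogen is singly bonded to the carbonyl carbon C6. C6 also carries its oxygen and an ethyl group. In the ethyl group, C1 is the methylene carbon attached to C6, and C9 is the methyl carbon, with H9 as one of its three hydrogens.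

What sits at the reacting atoms? C6 bears the oxygen and the nitrogen. C1 and C9 carry hydrogens and their chain bonds, with no other substituent.

What happens to these atoms? The C9-H9 bond breaks and the C6-H9 bond forms, which passes H9 from the methyl carbon to the carbonyl carbon. The C1-C6 bond breaks, and C1-C9 rises to a double bond. At the saddle point, C1, C6, C9 and H9 form a ring of four atoms.

What comes out? One molecule becomes two: ethene, `[CH2:9]=[CH2:1]`, built from C1 and C9, and `C=N[CH:6]=O`, in which C6 bears the former H9 where the ethyl group stood.

The geometries come from B3LYP-D3(BJ)/def2-SVP; the barriers, electronic energies in the gas phase, count from the minimum at the reactant end of the path. This step's barrier reads 96.8 kcal/mol at M06-2X/def2-TZVP and 97.7 kcal/mol at ωB97M-V/def2-TZVP, a move by +0.9 kcal/mol. That move has a median of +0.2 kcal/mol in its class (309 steps computed alike) and runs from -1.6 kcal/mol to +1.3 kcal/mol in eight of ten: this step lies inside that span. A small median move, +0.2 kcal/mol: the allowance is what to mind; take the barrier at M06-2X/def2-TZVP of a next step computed alike and add the median of its class; the barrier at ωB97M-V/def2-TZVP should lie within 1.8 kcal/mol of that: eight of ten or more of the counted steps lay inside. If nothing is added, this step's barrier at M06-2X/def2-TZVP is 0.9 kcal/mol off the one at ωB97M-V/def2-TZVP; once the median is added the distance is 0.7 kcal/mol (the sum: 97.0 kcal/mol): within the allowance. This step belongs to the 309 steps counted.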